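Let us start with what we have on the board: `C[C:8]#[N+:9][S-:4].CC(C)(C)[C:5]#[CH:6]>>CC(C)(C)[c:5]1[s:4][n:9][c:8](C)[cH:6]1`. On the left, a methyl group sits on C8, and C8 is triply bonded to N9, which carries a formal positive charge. N9 carries S4 at the end of the chain, and S4 has a formal negative charge. In the partner, a tert-butyl group sits on C5 of the triple bond, and C6 at the other end bears a hydrogen. We pair the ends as labelled: C8-C6 forms and S4-C5 forms. The molecule on the right of the arrow holds a five-membered ring.

The step drawn here, read from left to right, is a 1,3-dipolar cycloaddition of a nitrile sulfide to an alkyne.

From the structures alone, one would expect the instability of the nitrile sulfide to aid the climb from the separated molecules. The forecaster reasoned that turning a fragile nitrile sulfide and an alkyne into a heterocycle should gain aromatic stabilization on top of the exchange of two pi bonds for two sigma bonds. It argued that the new sulfur-carbon and carbon-carbon bonds should be strong.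

So how high is the climb? We fix our terms before writing an energy: what follows is electronic energy at ωB97M-V/def2-TZVP on geometries from B3LYP-D3(BJ)/def2-SVP in the gas phase wherever nothing else is named, with each barrier counted from the separated molecules. For the saddle point, the calculation gives a barrier in electronic energy above the separated molecules at ωB97M-V/def2-TZVP//B3LYP-D3(BJ)/def2-SVP in the gas phase that comes to 11.5 kcal/mol. As to the climb, the blind forecast of 10.0 kcal/mol for the barrier in electronic energy above the separated molecules at ωB97M-V/def2-TZVP//B3LYP-D3(BJ)/def2-SVP in the gas phase lies 1.5 kcal/mol under the calculated value and counts as a hit.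

Zero-point energy is the vibrational energy that a molecule keeps even in its lowest state. With that term included, we write a barrier in electronic energy with zero-point energy above the separated molecules at ωB97M-V/def2-TZVP//B3LYP-D3(BJ)/def2-SVP in the gas phase that comes to 12.1 kcal/mol. Next on the board comes a barrier in enthalpy above the separated molecules at ωB97M-V/def2-TZVP//B3LYP-D3(BJ)/def2-SVP in the gas phase that comes to 11.8 kcal/mol. Free energy brings a barrier in free energy (harmonic, 1 atm) above the separated molecules at ωB97M-V/def2-TZVP//B3LYP-D3(BJ)/def2-SVP in the gas phase that comes to 22.5 kcal/mol. For the low modes, we add a line with a barrier in free energy (low modes after Grimme, 1 atm) above the separated molecules at ωB97M-V/def2-TZVP//B3LYP-D3(BJ)/def2-SVP in the gas phase that comes to 23.2 kcal/mol. The other standard state gives a barrier in free energy (harmonic, 1 M) above the separated molecules at ωB97M-V/def2-TZVP//B3LYP-D3(BJ)/def2-SVP in the gas phase that comes to 20.6 kcal/mol and a barrier in free energy (low modes after Grimme, 1 M) above the separated molecules at ωB97M-V/def2-TZVP//B3LYP-D3(BJ)/def2-SVP in the gas phase that comes to 21.3 kcal/mol.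

Now we change the method alone: keeping the structures of the saddle point and of the minima on both sides as B3LYP-D3(BJ)/def2-SVP gave them, the barrier in electronic energy above the separated molecules in the gas phase is 6.2 kcal/mol at B3LYP-D3(BJ)/def2-SVP, 6.5 kcal/mol at B3LYP-D3(BJ)/6-31G(d), 9.1 kcal/mol at B3LYP-D3(BJ)/def2-TZVP, 12.2 kcal/mol at M06-2X/6-311+G(d,p) and 11.5 kcal/mol at ωB97M-V/def2-TZVP. Set against that starting point, going from B3LYP-D3(BJ)/def2-SVP to B3LYP-D3(BJ)/6-31G(d)//B3LYP-D3(BJ)/def2-SVP, in electronic energy in the gas phase, moves the barrier, counted from the separated molecules, by 0.2 kcal/mol, which counts as about the same. Then, going from B3LYP-D3(BJ)/def2-SVP to B3LYP-D3(BJ)/def2-TZVP//B3LYP-D3(BJ)/def2-SVP, in electronic energy in the gas phase, raises the barrier, counted from the separated molecules, by 2.8 kcal/mol. Our third comparison is this: going from B3LYP-D3(BJ)/def2-SVP to M06-2X/6-311+G(d,p)//B3LYP-D3(BJ)/def2-SVP, in electronic energy in the gas phase, raises the barrier, counted from the separated molecules, by 5.9 kcal/mol.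

Solvent goes on the board next: going from the gas phase to a conductor-like polarizable continuum model of acetonitrile at B3LYP-D3(BJ)/def2-SVP, in electronic energy, raises the barrier, counted from the separated molecules, by 3.2 kcal/mol, and going from the gas phase to the SMD (solvation model based on density) continuum model of acetonitrile at B3LYP-D3(BJ)/def2-SVP, in electronic energy, raises the barrier, counted from the separated molecules, by 3.7 kcal/mol. A second solvent completes the column: going from the gas phase to a conductor-like polarizable continuum model of toluene at B3LYP-D3(BJ)/def2-SVP, in electronic energy, raises the barrier, counted from the separated molecules, by 1.7 kcal/mol, and going from the gas phase to the SMD (solvation model based on density) continuum model of toluene at B3LYP-D3(BJ)/def2-SVP, in electronic energy, raises the barrier, counted from the separated molecules, by 2.8 kcal/mol.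

Where does the step lead? We record a -73.7 kcal/mol reaction energy in electronic energy between the minima at the two ends of the path at B3LYP-D3(BJ)/def2-SVP in the gas phase. We also write a -79.6 kcal/mol reaction energy in electronic energy between the minima at the two ends of the path at ωB97M-V/def2-TZVP//B3LYP-D3(BJ)/def2-SVP in the gas phase. Beside it stands a -84.9 kcal/mol reaction energy in electronic energy between the separate, relaxed molecules of the two sides at ωB97M-V/def2-TZVP//B3LYP-D3(BJ)/def2-SVP in the gas phase. The blind forecast of -62.0 kcal/mol for the reaction energy in electronic energy between the separate, relaxed molecules of the two sides at ωB97M-V/def2-TZVP//B3LYP-D3(BJ)/def2-SVP in the gas phase lies 22.9 kcal/mol over the calculated value.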